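The bonds to be made and the bonds that change their order carry atom labels in `COC(=O)[c:2]1[cH:7][cH:4]o[cH:1]1.C[N:9]=[O:6]>>COC(=O)[C:2]1=[CH:7][C@@H:4]2O[C@H:1]1[N:9](C)[O:6]2`: C1-N9 and C4-O6 are the two to be made, and every connection drawn on the left survives on the right. As drawn, from left to right, this step is a hetero-Diels-Alder reaction of a diene with a heterodienophile. The diene is `COC(=O)[c:2]1[cH:7][cH:4]o[cH:1]1`, a furan ring with a methyl ester group on C2. Its ring oxygen joins C1 to C4, and the carbon chain C1, C2, C7, C4 runs between those two atoms. C1, C7 and C4 each carry one hydrogen, and C2 carries the ester group in place of one. C1 and C4 are the two ends of the diene: C2 stands next to C1, and C7 lies between C2 and C4. The heterodienophile is `C[N:9]=[O:6]`, nitrosomethane, in which the nitrogen N9 bears a methyl group and is doubly bonded to the oxygen O6, which bears nothing else. C1-N9 forms at the end beside the ester group, and C4-O6 forms at the other end. Within the furan ring, C2-C7 rises to a double bond, while C1-C2 and C7-C4 each drop to a single bond; N9-O6 drops to a single bond as well. At the saddle point the reacting atoms C1, C2, C7, C4, O6 and N9 form a ring of six atoms, and the transition state is endo. The product `COC(=O)[C:2]1=[CH:7][C@@H:4]2O[C@H:1]1[N:9](C)[O:6]2` is bicyclic: the ring oxygen now bridges C1 and C4, which are also linked through C2 and C7 and through N9 and O6. C1 now bears N9 beside its hydrogen, and C4 bears O6 beside its hydrogen. Barriers from the separated molecules, in electronic energy, in the gas phase, on geometries optimised at B3LYP-D3(BJ)/def2-SVP. This step's barrier is 11.4 kcal/mol at B3LYP-D3(BJ)/def2-SVP and 16.2 kcal/mol at B3LYP-D3(BJ)/def2-TZVP: it moves by +4.8 kcal/mol. Among the 638 steps of its class computed alike the median move is +3.9 kcal/mol; between +3.0 kcal/mol and +4.9 kcal/mol lie eight of ten: this step lies inside that span. For a next step of this class computed alike: add the class's median to the barrier at B3LYP-D3(BJ)/def2-SVP and allow for 1.0 kcal/mol: so near the sum came to the barrier at B3LYP-D3(BJ)/def2-TZVP in eight of ten or more of these steps. On this step itself 11.4 kcal/mol with the median added gives 15.3 kcal/mol, 0.9 kcal/mol from the 16.2 kcal/mol at B3LYP-D3(BJ)/def2-TZVP: within that allowance.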